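Notes to self on this pair. Start with the drawing. The nitrone `C[C:8]1=[N+:7]([O-:4])CCC1` has C8 and N7 in a five-membered ring, with a methyl group on C8 and O4 on N7. In the methoxy member its partner is `C/[CH:1]=[CH:2]/OC`, with a methyl group on C1 and a methoxy group on C2. In the methyl member the partner is `C/[CH:1]=[CH:2]/C`, with a methyl group on each of C1 and C2. The methoxy reaction as drawn is `C[C:8]1=[N+:7]([O-:4])CCC1.CO/[CH:2]=[CH:1]/C>>CO[C@H:2]1[O:4][N:7]2CCC[C@:8]2(C)[C@@H:1]1C`. In both members C8-C1 forms and O4-C2 forms, while C8-N7 and C1-C2 each drop to a single bond. The one change between the members sits directly on C2, an atom that gains a bond.

A methoxy group on C2 should raise the alkene's filled orbital and polarize the double bond. The forecaster reasoned that C1 would become the electron-rich end and that C8 would be the electrophilic terminus to bind it. A methyl group should act only as a weak donor, with the two ends nearly equal. The forecaster judged that forming the bond to methyl-bearing C8 would work against the electronic advantage. The forecaster expected that advantage to prevail in moderated form, giving the methoxy member the lower barrier.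

For everything below, the level is ωB97M-V/def2-TZVP//B3LYP-D3(BJ)/def2-SVP in the gas phase, the energies are given in electronic energy and a barrier is counted from the separated molecules, unless something else is named. The blind forecast that the methoxy member would have the lower barrier holds: the barrier in electronic energy above the separated molecules at ωB97M-V/def2-TZVP//B3LYP-D3(BJ)/def2-SVP in the gas phase for the methyl member, 16.9 kcal/mol, is higher than that for the methoxy member, 14.5 kcal/mol. On the size of the gap, the blind forecast of 2.5 kcal/mol for the gap by which the methoxy member would lie below the other, both barriers taken in electronic energy above the separated molecules at ωB97M-V/def2-TZVP//B3LYP-D3(BJ)/def2-SVP in the gas phase, came out 0.1 kcal/mol too large, which counts as a hit. Side by side, the barrier in electronic energy above the separated molecules at ωB97M-V/def2-TZVP//B3LYP-D3(BJ)/def2-SVP in the gas phase of the methoxy member lies 2.4 kcal/mol below that of the methyl member.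

Now the transition states, one bond at a time. Bond orders are Wiberg bond orders in the IAO basis, at B3LYP-D3(BJ)/def2-SVP. The bond to ask about is O4-C2, the one that closes on the carbon with the varied group. O4-C2 has made 40% of its change in bond order at the transition state of the methyl member, and O4-C2 has made 35% of its change in bond order at the transition state of the methoxy member. Then comes C8-C1. The two members are about the same in the mean share of their change in bond order that the two forming bonds have made and the share of its change in bond order that C8-C1 has made, all at the transition state. At the transition state of the methyl member, C8-C1 and O4-C2 are about equally far along. On how evenly the two forming bonds change, the synchronicity at the transition state of the methyl member, 0.98, is larger than that at the transition state of the methoxy member, 0.88.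

The step ends at `CO[C@H]1ON2CCC[C@]2(C)[C@@H]1C` for the methoxy member and `C[C@@H]1[C@@H](C)ON2CCC[C@]12C` for the methyl member. For these two ends, the reaction energy in electronic energy between the separate, relaxed molecules of the two sides at ωB97M-V/def2-TZVP//B3LYP-D3(BJ)/def2-SVP in the gas phase for the methyl member, -30.2 kcal/mol, is higher than that for the methoxy member, -33.6 kcal/mol. For comparison, the barrier in electronic energy above the separated molecules at B3LYP-D3(BJ)/def2-SVP in the gas phase for the methoxy member, 9.9 kcal/mol, is lower than that for the methyl member, 12.1 kcal/mol.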